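Both paths start from the same pair of molecules, `C[N-:5][N+:6]#[C:7]C(F)(F)F` and `C[C:8](C)=[CH2:4]`, and both end in a five-membered ring. One partner is a chain of three heavy atoms, N5, N6 and C7, with a methyl group on N5 and a trifluoromethyl group on C7; as drawn, it has a formal negative charge on N5 and a formal positive charge on N6. The other partner has a double bond between C8, which bears two methyl groups, and C4, a methylene end. Two bonds form on each path, one at each end of the chain. On both paths C7-N6 goes from triple to double as drawn, and the bond between C4 and C8 goes from double to single. The reacting atoms form a ring of five atoms at the transition state of each path.

The fork lies in which end meets which. On the substituted carbon at carbon path, C7-C8 and N5-C4 form, giving `C[N:5]1[CH2:4][C:8](C)(C)[C:7](C(F)(F)F)=[N:6]1`, where the two methyl groups of C8 stand on the ring carbon next to C7. On the substituted carbon at nitrogen path, C7-C4 and N5-C8 form, giving `C[N:5]1[N:6]=[C:7](C(F)(F)F)[CH2:4][C:8]1(C)C`, where those methyl groups stand on the ring carbon next to N5. Three questions stay open. How far have the new bonds come when each path reaches its transition state? How high does each transition state stand above the starting pair? And in what do the two transition states differ?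

As for the terms of what comes next, by bond order is meant the Wiberg bond order in the IAO basis, by charge the IAO charge, at B3LYP-D3(BJ)/def2-SVP. Start with the pairing of C7 with C8 and N5 with C4. C7-C8 has covered 24% of the way to its product bond order at the transition state of the substituted carbon at carbon path, and N5-C4 has covered 22% of the way to its product bond order. Now the other pairing, C7 with C4 and N5 with C8. C7-C4 has covered 25% of the way to its product bond order at the transition state of the substituted carbon at nitrogen path, and N5-C8 has covered 14% of the way to its product bond order. As to position along the reaction, the transition state is early in both paths.

How high, then, do these two transition states stand? For the heights that come now, energies are given in electronic energy at ωB97M-V/def2-TZVP//B3LYP-D3(BJ)/def2-SVP in the gas phase, unless something else is named, and a barrier is counted from the separated molecules. Going from the substituted carbon at nitrogen path to the substituted carbon at carbon path raises the barrier in electronic energy above the separated molecules at ωB97M-V/def2-TZVP//B3LYP-D3(BJ)/def2-SVP in the gas phase by 2.5 kcal/mol, from 6.8 kcal/mol to 9.3 kcal/mol. On that count, the substituted carbon at nitrogen path is favoured over the substituted carbon at carbon path, of the paths computed. Beside these stands a second pair of barriers: the barrier in electronic energy above the separated molecules at B3LYP-D3(BJ)/def2-SVP in the gas phase on the substituted carbon at nitrogen path, 2.1 kcal/mol, is lower than that on the substituted carbon at carbon path, 3.9 kcal/mol. Turning to the two rings at the end of the paths, the reaction energy in electronic energy between the separate, relaxed molecules of the two sides at ωB97M-V/def2-TZVP//B3LYP-D3(BJ)/def2-SVP in the gas phase on the substituted carbon at nitrogen path, -74.9 kcal/mol, is lower than that on the substituted carbon at carbon path, -73.0 kcal/mol.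

In what do the two transition states differ? The charges on the atoms that meet offer one place to look. Four atoms take part in the new bonds: C7 and N5 on the chain, C4 and C8 on the alkene. The same four atoms serve on both paths, and only their partners change. On the alkene side, one path shows -0.29 e on C4 at the transition state of the substituted carbon at carbon path beside 0.04 e on C8. The other path shows -0.31 e on C4 at the transition state of the substituted carbon at nitrogen path beside 0.07 e on C8. At the carbon end of the chain, the charge on C7 at the transition state of the substituted carbon at nitrogen path, -0.08 e, and that at the transition state of the substituted carbon at carbon path, -0.09 e, are about the same. At the nitrogen end, the charge on N5 at the transition state of the substituted carbon at nitrogen path, -0.21 e, is more negative than that at the transition state of the substituted carbon at carbon path, -0.16 e. Does the charge on N5 go along with the barrier here?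

In this pair the lower barrier in electronic energy above the separated molecules at ωB97M-V/def2-TZVP//B3LYP-D3(BJ)/def2-SVP in the gas phase goes with the more negative charge on N5 at the transition state.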